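Student: How high is the barrier of this step, when one and the same saddle point can be quoted as several numbers?

Tutor: Begin with the bonds in `C[Si](C)(C)O[c:5]1nc[cH:6][n:4][n:8]1.Br[C:1]#[CH:3]>>C[Si](C)(C)O[c:5]1nc[cH:6][c:1](Br)[cH:3]1.[N:4]#[N:8]`: C5-C3 and C6-C1 form, while C5-N8 and N4-C6 break. C5 carries the trimethylsilyloxy group and C1 carries the bromine. N4 and N8 leave as `N#N`. The ring of `C[Si](C)(C)Oc1nccnn1` has six atoms, and so does the ring of `C[Si](C)(C)Oc1cc(Br)ccn1`.

As drawn, from left to right, this step is a Diels-Alder reaction of a triazine or pyridazine with an alkyne in which dinitrogen leaves in the same kinetic step. From the saddle point the path followed at this level leads down to the aromatic ring and dinitrogen and passes the bicyclic adduct's geometry without stopping at a minimum.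

Two questions are open now. What happens to the number as we go from one kind of energy to the next? And from where is the barrier counted?

To begin with, here the level is ωB97M-V/def2-TZVP//B3LYP-D3(BJ)/def2-SVP in the gas phase, energies are told in electronic energy and a barrier is measured from the separated molecules, save where something else is named. On this footing the saddle point stands at a barrier of 25.8 kcal/mol at ωB97M-V/def2-TZVP//B3LYP-D3(BJ)/def2-SVP in the gas phase, in electronic energy, above the separated molecules.

Now walk through the kinds of energy, one at a time. Zero-point energy comes in with a barrier of 26.2 kcal/mol at ωB97M-V/def2-TZVP//B3LYP-D3(BJ)/def2-SVP in the gas phase, in electronic energy with zero-point energy, above the separated molecules. Enthalpy brings a barrier of 25.5 kcal/mol at ωB97M-V/def2-TZVP//B3LYP-D3(BJ)/def2-SVP in the gas phase, in enthalpy, above the separated molecules. Free energy brings a barrier of 38.0 kcal/mol at ωB97M-V/def2-TZVP//B3LYP-D3(BJ)/def2-SVP in the gas phase, in free energy (harmonic, 1 atm), above the separated molecules.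

The soft vibrations can be treated in another way. The treatment of low modes after Grimme gives each vibration an entropy between that of a harmonic oscillator and that of a free rotor, closer to the rotor the softer the vibration, while zero-point energy and enthalpy stay harmonic. That treatment gives a barrier of 38.5 kcal/mol at ωB97M-V/def2-TZVP//B3LYP-D3(BJ)/def2-SVP in the gas phase, in free energy (low modes after Grimme, 1 atm), above the separated molecules.

The standard state is the remaining choice. The harmonic treatment then gives a barrier of 36.1 kcal/mol at ωB97M-V/def2-TZVP//B3LYP-D3(BJ)/def2-SVP in the gas phase, in free energy (harmonic, 1 M), above the separated molecules, and the treatment after Grimme gives a barrier of 36.6 kcal/mol at ωB97M-V/def2-TZVP//B3LYP-D3(BJ)/def2-SVP in the gas phase, in free energy (low modes after Grimme, 1 M), above the separated molecules.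

So far each count has started from the separated molecules. The two partners also form a complex, and that minimum is a starting point of its own. Counted from the complex of the two partners the barrier in electronic energy at B3LYP-D3(BJ)/def2-SVP in the gas phase is 6.5 kcal/mol higher than counted from the separated molecules. The depth of the complex is no sharp number here: in a double-zeta basis close partners borrow each other's basis functions, and that lowers both the complex and the transition state by a few kcal/mol against the separated molecules.

Now take the complex itself as the zero. The saddle point then stands at a barrier of 30.6 kcal/mol at ωB97M-V/def2-TZVP//B3LYP-D3(BJ)/def2-SVP in the gas phase, in electronic energy, above the complex of the two partners. In free energy the same zero gives a barrier of 32.2 kcal/mol at ωB97M-V/def2-TZVP//B3LYP-D3(BJ)/def2-SVP in the gas phase, in free energy (low modes after Grimme, 1 M), above the complex of the two partners.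

Last, look at where the step leads. The path has a -101.5 kcal/mol reaction energy at B3LYP-D3(BJ)/def2-SVP in the gas phase, in electronic energy, between the minima at the two ends of the path. The step ends with a -104.3 kcal/mol reaction energy at ωB97M-V/def2-TZVP//B3LYP-D3(BJ)/def2-SVP in the gas phase, in electronic energy, between the minima at the two ends of the path.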